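`C[C:4](C)=[CH:2][N:1](O)[CH:5](C)[CH3:8]`

The ring in which the bonds change at the saddle point counts six atoms: N1, C2, C4, H8, C8 and C5. The step is drawn as `C[C:4](C)=[CH:2][N:1](O)[CH:5](C)[CH3:8]>>C[CH:5]=[CH2:8].C[CH:4](C)/[CH:2]=[N:1]/O`. Read from the left, the reactant has a nitrogen, N1, that carries a hydroxy group, an isopropyl group through C5, and an alkene carbon, C2, whose double bond runs to C4, the carbon bearing two methyl groups. C8 is one of the methyl carbons of the isopropyl group, and H8 is one of its hydrogens. Read across the arrow, H8 leaves C8 and arrives on C4: C8-H8 breaks and C4-H8 forms. C5-N1 breaks as well, and the isopropyl carbons depart as propene. C5-C8 rises to a double bond, N1-C2 rises to a double bond, and C4-C2 drops to a single bond. One molecule goes in, two come out.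

The saddle point and the minima on both sides were optimised at B3LYP-D3(BJ)/def2-SVP in the gas phase, and the other two levels, M06-2X/def2-TZVP and ωB97M-V/def2-TZVP, are single points on those geometries. What does this step cost in energy at each of the three levels? How far apart do the levels put the barrier of this one saddle point, and how do the two ends of the path compare? What follows is electronic energy at B3LYP-D3(BJ)/def2-SVP in the gas phase wherever nothing else is named, with each barrier counted from the minimum at the reactant end of the path. The differences come ahead of the barriers themselves, taken one level at a time. For the first of the single-point levels, set against B3LYP-D3(BJ)/def2-SVP, M06-2X/def2-TZVP//B3LYP-D3(BJ)/def2-SVP raises the barrier, counted from the minimum at the reactant end of the path, by 9.6 kcal/mol, both in electronic energy in the gas phase. For the second, set against B3LYP-D3(BJ)/def2-SVP, ωB97M-V/def2-TZVP//B3LYP-D3(BJ)/def2-SVP raises the barrier, counted from the minimum at the reactant end of the path, by 9.8 kcal/mol, both in electronic energy in the gas phase. The barriers now take the same order, with the geometry's own level at the head. With the saddle point and the minima on both sides kept as optimised at B3LYP-D3(BJ)/def2-SVP, the barrier in electronic energy above the minimum at the reactant end of the path in the gas phase comes to 44.5 kcal/mol at B3LYP-D3(BJ)/def2-SVP, 54.2 kcal/mol at M06-2X/def2-TZVP and 54.3 kcal/mol at ωB97M-V/def2-TZVP.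

For the two ends of the path, the calculation gives a reaction energy of 9.0 kcal/mol in electronic energy between the minima at the two ends of the path at B3LYP-D3(BJ)/def2-SVP in the gas phase. Next comes a reaction energy of 10.1 kcal/mol in electronic energy between the minima at the two ends of the path at M06-2X/def2-TZVP//B3LYP-D3(BJ)/def2-SVP in the gas phase. The third entry is a reaction energy of 9.1 kcal/mol in electronic energy between the minima at the two ends of the path at ωB97M-V/def2-TZVP//B3LYP-D3(BJ)/def2-SVP in the gas phase.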